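Student: For the step `C/[C:6]([CH3:8])=[CH:5]/[CH:2]=[N:9]/c1ccc(C(F)(F)F)cc1>>C[C:6](=[CH2:8])/[CH:5]=[CH:2]\[NH:9]c1ccc(C(F)(F)F)cc1`, how high is the barrier, and how far does that number differ from one level of theory to another?

Tutor: Start with the bonds that have to change. H8-N9 forms and H8-C8 breaks, so the hydrogen H8 leaves the methyl carbon C8 and ends on the nitrogen N9. Now walk along the chain between those two atoms: C8 is bonded to C6, C6 to C5, C5 to C2, and C2 to N9. In the drawing, C6-C5 drops to a single bond and C2-N9 drops to a single bond, while C8-C6 rises to a double bond and C5-C2 rises to a double bond. The aryl ring on N9 carries the trifluoromethyl group on both sides, and C6 keeps its second methyl group. The step drawn here, read from left to right, is a [1,5] sigmatropic shift of hydrogen from a methyl group, cis to the imine carbon and facing the lone pair of nitrogen, to the nitrogen of a 1-azadiene, giving a dienamine.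

Now the energies. The saddle point and the minima on both sides were optimised at B3LYP-D3(BJ)/def2-SVP in the gas phase, and every other level here is a single point on those structures. So how high is the saddle point at each level? What reaction energy does each level give? And how far does each level stand from the geometry's own? Barriers are counted from the reactant at its lowest located minimum; unless something else is named they are given in electronic energy, in the gas phase, at B3LYP-D3(BJ)/def2-SVP. As for the height, on the geometries optimised at B3LYP-D3(BJ)/def2-SVP, the saddle point's and those of the minima on both sides, the barrier in electronic energy above the reactant at its lowest located minimum in the gas phase comes to 25.0 kcal/mol at B3LYP-D3(BJ)/def2-SVP, 29.5 kcal/mol at B3LYP/6-31G(d), 25.6 kcal/mol at B3LYP/def2-SVP, 26.7 kcal/mol at B3LYP-D3(BJ)/def2-TZVP, 30.4 kcal/mol at M06-2X/6-31G(d) and 28.1 kcal/mol at ωB97X-D/6-311+G(d,p).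

Now the two ends of the path. The geometry's own level gives a 1.2 kcal/mol reaction energy in electronic energy between the separate, relaxed molecules of the two sides at B3LYP-D3(BJ)/def2-SVP in the gas phase. The single points start with a 6.1 kcal/mol reaction energy in electronic energy between the separate, relaxed molecules of the two sides at B3LYP/6-31G(d)//B3LYP-D3(BJ)/def2-SVP in the gas phase. Then comes a 1.5 kcal/mol reaction energy in electronic energy between the separate, relaxed molecules of the two sides at B3LYP/def2-SVP//B3LYP-D3(BJ)/def2-SVP in the gas phase. Next stands a 1.4 kcal/mol reaction energy in electronic energy between the separate, relaxed molecules of the two sides at B3LYP-D3(BJ)/def2-TZVP//B3LYP-D3(BJ)/def2-SVP in the gas phase. After that there is a 4.9 kcal/mol reaction energy in electronic energy between the separate, relaxed molecules of the two sides at M06-2X/6-31G(d)//B3LYP-D3(BJ)/def2-SVP in the gas phase. The final single point brings a 1.9 kcal/mol reaction energy in electronic energy between the separate, relaxed molecules of the two sides at ωB97X-D/6-311+G(d,p)//B3LYP-D3(BJ)/def2-SVP in the gas phase.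

Return now to the barrier, and set each single point against the geometry's own level, in the same order. First, going from B3LYP-D3(BJ)/def2-SVP to B3LYP/6-31G(d)//B3LYP-D3(BJ)/def2-SVP, in electronic energy in the gas phase, raises the barrier, counted from the reactant at its lowest located minimum, by 4.5 kcal/mol. Second, going from B3LYP-D3(BJ)/def2-SVP to B3LYP/def2-SVP//B3LYP-D3(BJ)/def2-SVP, in electronic energy in the gas phase, moves the barrier, counted from the reactant at its lowest located minimum, by 0.6 kcal/mol, which counts as about the same. Third, going from B3LYP-D3(BJ)/def2-SVP to B3LYP-D3(BJ)/def2-TZVP//B3LYP-D3(BJ)/def2-SVP, in electronic energy in the gas phase, raises the barrier, counted from the reactant at its lowest located minimum, by 1.7 kcal/mol. Fourth, going from B3LYP-D3(BJ)/def2-SVP to M06-2X/6-31G(d)//B3LYP-D3(BJ)/def2-SVP, in electronic energy in the gas phase, raises the barrier, counted from the reactant at its lowest located minimum, by 5.4 kcal/mol. Finally, going from B3LYP-D3(BJ)/def2-SVP to ωB97X-D/6-311+G(d,p)//B3LYP-D3(BJ)/def2-SVP, in electronic energy in the gas phase, raises the barrier, counted from the reactant at its lowest located minimum, by 3.1 kcal/mol.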